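The reactant is a five-membered ring that holds an anionic nitrogen bonded to an oxygen, an iminium carbon attached to that oxygen, and a ring carbon that bears an ethyl group. The product is a five-membered ring with the ethyl group on nitrogen, a carbon-carbon double bond and an amino group. The whole change is `C[CH2:5][C@H:1]1C[N-:2][O:9][C:7]1=[NH2+]>>C[CH2:5][N:2]1C[CH:1]=[C:7](N)[O:9]1`. C5-N2 forms and C5-C1 breaks.

Bond by bond, the Wiberg order (IAO basis, at B3LYP-D3(BJ)/def2-SVP) at the reactant end of the path, then at the transition state, then at the product end: C5-N2 0.02, 0.40, 1.00; C5-C1 0.97, 0.37, 0.00; C7-C1 0.98, 1.40, 1.67; C7-O9 1.41, 1.16, 1.03.

C5 is the methylene carbon of the ethyl group, C1 the ring carbon that carries it in the reactant, and N2 the ring nitrogen that carries it in the product. In the calculation, among the bonds that form or break the one furthest along at the transition state is C5-C1, which breaks, at 62% of its change in bond order; the one least far along is C5-N2, which forms, at 39%. The synchronicity at the transition state is 0.78: it is counted only over the bonds that form or break (C5-N2 and C5-C1), not over those that only change their order, and 1 would mean that all of them have gone through the same share of their change in bond order. C5-C1 makes up 65% of the stretching of the two forming and breaking bonds in the transition state's imaginary mode (441i cm-1): the largest share.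

Atom by atom, the IAO charge, at B3LYP-D3(BJ)/def2-SVP, in e at the reactant end of the path, the transition state, the product end: N2 -0.42, -0.27, -0.09; C5 -0.23, -0.22, -0.13; C1 -0.15, -0.24, -0.35; C7 0.37, 0.31, 0.30; O9 -0.17, -0.20, -0.29.

N2 is drawn with a formal negative charge in the reactant, placed between a ring methylene group and the ring oxygen, and it is drawn neutral in the product, where it holds three single bonds. The computed charges show that among the labelled atoms N2 has become more positive by 0.15 e on the way to the transition state, more than any other.

For the migration of the ethyl group from the ring carbon to the ring nitrogen, the calculation gives a barrier in electronic energy above the minimum at the reactant end of the path at ωB97M-V/def2-TZVP//B3LYP-D3(BJ)/def2-SVP in the gas phase that comes to 49.6 kcal/mol.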